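Let us start at the board with the drawing alone. On the left stands `[CH2:8]=[NH+:7][CH2-:5]`. N7 sits in the middle of a chain of three heavy atoms, carries one hydrogen and the formal positive charge, and has a methylene end on each side: C8, joined to it by a double bond, and C5, which bears the formal negative charge. C5 and C8 bear hydrogens alone. Beside it we write `CC(C)[C:9](C)=[CH2:2]`. Here the double bond runs between C2 and C9. C2 is a bare methylene end, while C9 carries a methyl group and an isopropyl group. On the right of the arrow we draw `CC(C)[C@@:9]1(C)[CH2:5][NH:7][CH2:8][CH2:2]1`.

As drawn, from left to right, this step is a 1,3-dipolar cycloaddition of an azomethine ylide to an alkene.

Reading across the arrow, two bonds form, C8-C2 and C5-C9. C8-N7 drops to a single bond, and C2-C9 drops to a single bond. The drawing pairs C8 with the bare methylene end C2, and C5 with the substituted carbon C9. The product has a five-membered ring of C5, N7, C8, C2 and C9, with N7 uncharged and still bearing its hydrogen. C9 ends up with four carbon neighbours: the methyl group, the isopropyl group, C2 and C5.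

The drawing leaves two matters open: where the transition state lies on the path, and how the two new bonds share the way. For these we turn to the calculation, and two conventions go on the board. What follows is electronic energy at B3LYP-D3(BJ)/def2-SVP in the gas phase wherever nothing else is named, with each barrier counted from the complex of the two partners. The bond orders are of Wiberg's kind, in the IAO basis.

Where does the transition state lie? The transition state is reached at 40% of the stretch of the path in which the bonds change. We keep our eyes on C8 and C2, and on C5 and C9. Once 40% of the stretch of the path in which the bonds change lies behind, the electronic energy at B3LYP-D3(BJ)/def2-SVP in the gas phase has come to 4.9 kcal/mol above the complex of the two partners; C8-C2 measures 2.46 Å (bond order 0.27), C5-C9 measures 2.49 Å (0.24).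

How high is the climb? The calculation gives a barrier in electronic energy above the complex of the two partners at B3LYP-D3(BJ)/def2-SVP in the gas phase that comes to 4.9 kcal/mol. Beside it stands a barrier in electronic energy above the complex of the two partners at ωB97M-V/def2-TZVP//B3LYP-D3(BJ)/def2-SVP in the gas phase that comes to 6.6 kcal/mol.

How far have the bond changes come there? Judged by how far the bond changes have come at the transition state, 25% on average (under 40% early, over 60% late), the transition state is early; the per cent of the stretch says where it lies on the way, which is another measure. Which of the two new bonds has come further at that point? At the transition state, C8-C2 and C5-C9 are about equally far along.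

Do C8-C2 and C5-C9 change together or one after the other? Along the path C8-C2 and C5-C9 change together. We mark each new bond on the path. C8-C2 has made half of its change by 55% of the stretch of the path in which the bonds change, and C5-C9 has made half of its change by 57% of that stretch. The path has a single stage.

We then return to C8-C2 and C5-C9. Once 97% of the stretch of the path in which the bonds change lies behind, the electronic energy at B3LYP-D3(BJ)/def2-SVP in the gas phase has come to 44.4 kcal/mol below the complex of the two partners; C8-C2 measures 1.69 Å (bond order 0.94), C5-C9 measures 1.77 Å (0.89).

From the point at 97% of that stretch the energy has 14.0 kcal/mol yet to fall to the minimum at the product end of the path. For the step as a whole we have a reaction energy in electronic energy between the minima at the two ends of the path at B3LYP-D3(BJ)/def2-SVP in the gas phase that comes to -58.4 kcal/mol. B3LYP-D3(BJ)/def2-SVP puts this step's reaction energy too high: on the same geometries ωB97M-V/def2-TZVP gives -66.5 kcal/mol.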